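Student: How high is the barrier of this step, and how much does the number depend on the level of theory?

Tutor: Start with the drawing, `C[O:7][C:9]1(O)[O:2][CH:6]1C.C=[CH2:4]>>C=[CH:4][O:7]C.C[CH2:6][C:9](O)=[O:2]`. On the left, C9 carries the methoxy group through O7 and also a hydroxy group, and it sits in a three-membered ring with O2 and C6. C6 carries a methyl group and one hydrogen. The partner is ethylene, whose carbon C4 brings H4. On the right, the methoxy group sits on C4 and the former H4 sits on C6, which keeps its methyl group, while C9 bears the hydroxy group and O2 as a carbonyl oxygen.

Read that as bonds. C6-H4 forms and C4-O7 forms. H4-C4 breaks, C9-O7 breaks and C6-O2 breaks, and the three-membered ring opens. C9-O2 rises to a double bond. At the saddle point the reacting atoms form a ring of six atoms.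

The drawing leaves some questions open. How high does the saddle point stand above the two molecules? How much energy separates the two sides? And how far do those numbers differ from one level to the next?

Before any number, the ground rules: the level is B3LYP-D3(BJ)/def2-SVP in the gas phase and the energies are given in electronic energy, unless something else is named; a barrier is counted from the separated molecules. The saddle point and the minima on both sides were optimised at that level, and each other level here is a single point on those geometries.

The calculation gives a barrier of 64.4 kcal/mol in electronic energy above the separated molecules at B3LYP-D3(BJ)/def2-SVP in the gas phase. For the two sides it has a reaction energy of -40.6 kcal/mol in electronic energy between the separate, relaxed molecules of the two sides at B3LYP-D3(BJ)/def2-SVP in the gas phase.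

Now keep the structures and change the level. The step has a barrier of 70.2 kcal/mol in electronic energy above the separated molecules at B3LYP/def2-SVP//B3LYP-D3(BJ)/def2-SVP in the gas phase. Its two sides come with a reaction energy of -40.6 kcal/mol in electronic energy between the separate, relaxed molecules of the two sides at B3LYP/def2-SVP//B3LYP-D3(BJ)/def2-SVP in the gas phase. Going from B3LYP-D3(BJ)/def2-SVP to B3LYP/def2-SVP//B3LYP-D3(BJ)/def2-SVP, in electronic energy in the gas phase, raises the barrier, counted from the separated molecules, by 5.8 kcal/mol.

One more change of level remains. The saddle point comes out with a barrier of 75.2 kcal/mol in electronic energy above the separated molecules at ωB97M-V/def2-TZVP//B3LYP-D3(BJ)/def2-SVP in the gas phase. The two sides of the step come with a reaction energy of -37.3 kcal/mol in electronic energy between the separate, relaxed molecules of the two sides at ωB97M-V/def2-TZVP//B3LYP-D3(BJ)/def2-SVP in the gas phase. Going from B3LYP-D3(BJ)/def2-SVP to ωB97M-V/def2-TZVP//B3LYP-D3(BJ)/def2-SVP, in electronic energy in the gas phase, raises the barrier, counted from the separated molecules, by 10.9 kcal/mol.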